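Let us put the step on the board: `COC[N:9]=[N+:2]=[N-:8].C/[CH:7]=[CH:4]/[N+](=O)[O-]>>COC[N:9]1[N:2]=[N:8][C@@H:7](C)[C@@H:4]1[N+](=O)[O-]`. Two bonds have to form, N9-C4 and N8-C7. Nothing in the drawing comes apart altogether, but C4-C7 drops to a single bond, and so does N9-N2. Look at who carries what. N9 bears the methoxymethyl group, N2 has the formal positive charge, and N8, the terminal nitrogen, has the formal negative charge. On the other partner, C4 bears the nitro group and C7 the methyl group. So the substituted end of the azide goes onto the nitro carbon, and the terminal nitrogen goes onto the methyl carbon.

The step drawn here, read from left to right, is a 1,3-dipolar cycloaddition of an azide to an alkene.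

At the saddle point the reacting atoms form a ring of five atoms. That saddle point and the minima on both sides are optimised at B3LYP-D3(BJ)/def2-SVP, and every other level we discuss today is a single point on those structures. So we have three questions for the board. How high is the barrier at the level that found the geometry? What is the reaction energy there? And what do the other levels give for the same two quantities?

Unless something else is named, barriers are counted from the separated molecules and given in electronic energy, in the gas phase, at B3LYP-D3(BJ)/def2-SVP. For the climb to the saddle point, the calculation has an 11.3 kcal/mol barrier above the separated molecules, in electronic energy at B3LYP-D3(BJ)/def2-SVP in the gas phase. For the two ends of the step, we write down a reaction energy of -30.6 kcal/mol between the separate, relaxed molecules of the two sides, in electronic energy at B3LYP-D3(BJ)/def2-SVP in the gas phase.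

We take the basis set next, with the functional held. The saddle point now comes out with a 17.7 kcal/mol barrier above the separated molecules, in electronic energy at B3LYP-D3(BJ)/def2-TZVP//B3LYP-D3(BJ)/def2-SVP in the gas phase. Going from B3LYP-D3(BJ)/def2-SVP to B3LYP-D3(BJ)/def2-TZVP//B3LYP-D3(BJ)/def2-SVP, in electronic energy in the gas phase, raises the barrier, counted from the separated molecules, by 6.4 kcal/mol. The two ends of the step, on the same structures, give a reaction energy of -22.5 kcal/mol between the separate, relaxed molecules of the two sides, in electronic energy at B3LYP-D3(BJ)/def2-TZVP//B3LYP-D3(BJ)/def2-SVP in the gas phase.

The last entry on our board carries a different functional and a different basis set. Here the climb is a 16.7 kcal/mol barrier above the separated molecules, in electronic energy at M06-2X/6-311+G(d,p)//B3LYP-D3(BJ)/def2-SVP in the gas phase. For the ends of the step we note a reaction energy of -34.3 kcal/mol between the separate, relaxed molecules of the two sides, in electronic energy at M06-2X/6-311+G(d,p)//B3LYP-D3(BJ)/def2-SVP in the gas phase. Set against the level of the geometry, going from B3LYP-D3(BJ)/def2-SVP to M06-2X/6-311+G(d,p)//B3LYP-D3(BJ)/def2-SVP, in electronic energy in the gas phase, raises the barrier, counted from the separated molecules, by 5.4 kcal/mol.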